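Start with the groups around the reacting atoms in `CC(C)[C:8]1=[CH:6][C:4](=[O:2])[C:1](=[O:7])[O:5]1>>CC(C)[C:8]([CH:6]=[C:4]=[O:2])=[O:5].[C-:1]#[O+:7]`. The step drawn here, read from left to right, is a loss of carbon monoxide from a furan-2,3-dione to an alpha-oxoketene. What sits on C1? It carries O7 as a carbonyl oxygen, and its two other bonds run to the ring oxygen O5 and to C4. And on C4? A second carbonyl oxygen, O2, with C6 as its other ring neighbour. C6 bears one hydrogen and is double-bonded to C8, and C8 carries an isopropyl group and is bonded to O5. You are looking at a five-membered ring with one oxygen among its members. What do you find on the right? Two molecules, an open chain and carbon monoxide. Which bonds are gone? O5-C1 breaks and C1-C4 breaks. Does any pair of atoms bond that was apart on the left? No. C1 leaves with O7, and C1-O7 rises to a triple bond, with a formal negative charge on C1 and a formal positive charge on O7. Now the chain, `CC(C)[C:8]([CH:6]=[C:4]=[O:2])=[O:5]`. O5-C8 rises to a double bond, which makes O5 a ketone oxygen on C8, beside the isopropyl group. C6-C8 drops to a single bond. C4-C6 rises to a double bond, and C4 now has double bonds to both C6 and O2.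

Both levels are run on one set of geometries, from B3LYP-D3(BJ)/def2-SVP; the comparison is of electronic energies in the gas phase; reaction energies are differences between the separate, relaxed molecules of the two sides. This step's reaction energy is 21.6 kcal/mol at B3LYP-D3(BJ)/def2-SVP and 15.0 kcal/mol at ωB97M-V/def2-TZVP; that is a shift of -6.6 kcal/mol. Over 350 counted steps of this class, the same change of level shifts the reaction energy by -8.0 kcal/mol in the median, by -8.7 kcal/mol to -6.3 kcal/mol in eight of ten; among those counted, this step lies inside that span. With a further step of this class in hand, take 8.0 kcal/mol off the value at B3LYP-D3(BJ)/def2-SVP, and the result estimates its reaction energy at ωB97M-V/def2-TZVP, with a margin of 1.7 kcal/mol (how far the span above reaches from its median); the margin tells how well the one level can stand in for the other in this class, not how accurate either is. Worked on this step, 21.6 kcal/mol less 8.0 kcal/mol makes 13.6 kcal/mol; the calculation at ωB97M-V/def2-TZVP has 15.0 kcal/mol; 1.4 kcal/mol apart, inside the margin.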